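Question: for the step `CN(C)[C@@H]1[C@@H](C#N)[C@@H:6]2[CH:8]=[CH:3][C@H:7]1[N:9]=[N:2]2>>CN(C)[C@@H]1[C@@H](C#N)[CH:6]=[CH:8][CH:3]=[CH:7]1.[N:9]#[N:2]`, how high is the barrier at each of four levels of theory, and what is the reaction energy at each?

In the reactant `CN(C)[C@@H]1[C@@H](C#N)[C@@H:6]2[CH:8]=[CH:3][C@H:7]1[N:9]=[N:2]2`, a nitrogen-nitrogen double bond, N9-N2, bridges C6 and C7 of a ring of six carbons. C6 carries N2 and stands next to the ring carbon with the cyano group. C7 carries N9 and stands next to the ring carbon with the dimethylamino group. On the other side of the ring, C6 and C7 are joined through C8 and C3, which share a carbon-carbon double bond. The two bonds that break are C7-N9 and N2-C6. C7-C3 and C6-C8 each rise to a double bond, and C8-C3 drops to a single bond. N9 and N2 depart as one molecule, held by a triple bond, and the ring of six carbons remains in `CN(C)[C@H]1C=CC=C[C@@H]1C#N`. The step drawn here, read from left to right, is a retro-Diels-Alder loss of dinitrogen from the bicyclic adduct of an azine and an alkene.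

What stays open is how high this step stands, what it releases, and how far those numbers differ from level to level. The saddle point and the minima on both sides were optimised at B3LYP-D3(BJ)/def2-SVP, and every other level here is a single point on those geometries. The level is B3LYP-D3(BJ)/def2-SVP in the gas phase and the energies are given in electronic energy, unless something else is named; a barrier is counted from the reactant at its lowest located minimum.

The step has a barrier of 6.1 kcal/mol at B3LYP-D3(BJ)/def2-SVP in the gas phase, in electronic energy, above the reactant at its lowest located minimum. The calculation assigns it a -35.3 kcal/mol reaction energy at B3LYP-D3(BJ)/def2-SVP in the gas phase, in electronic energy, between the separate, relaxed molecules of the two sides.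

Next comes the level that differs by the dispersion term alone. Stripped of that term, the step has a barrier of 5.9 kcal/mol at B3LYP/def2-SVP//B3LYP-D3(BJ)/def2-SVP in the gas phase, in electronic energy, above the reactant at its lowest located minimum. Beside it stands a -40.4 kcal/mol reaction energy at B3LYP/def2-SVP//B3LYP-D3(BJ)/def2-SVP in the gas phase, in electronic energy, between the separate, relaxed molecules of the two sides. At B3LYP-D3(BJ)/def2-SVP, in electronic energy, the D3(BJ) dispersion term moves the barrier, counted from the reactant at its lowest located minimum, by 0.2 kcal/mol, which counts as about the same.

Two further levels differ from the geometry's own in functional and in basis set. How high is the barrier with the first of them? The step now has a barrier of 7.9 kcal/mol at M06-2X/6-311+G(d,p)//B3LYP-D3(BJ)/def2-SVP in the gas phase, in electronic energy, above the reactant at its lowest located minimum. With it goes a -39.2 kcal/mol reaction energy at M06-2X/6-311+G(d,p)//B3LYP-D3(BJ)/def2-SVP in the gas phase, in electronic energy, between the separate, relaxed molecules of the two sides. Set against the geometry's own level, in electronic energy in the gas phase, the change from B3LYP-D3(BJ)/def2-SVP to M06-2X/6-311+G(d,p)//B3LYP-D3(BJ)/def2-SVP raises the barrier, counted from the reactant at its lowest located minimum, by 1.8 kcal/mol.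

The same questions remain for the last level. Here the step has a barrier of 8.5 kcal/mol at PBE0-D3(BJ)/def2-TZVP//B3LYP-D3(BJ)/def2-SVP in the gas phase, in electronic energy, above the reactant at its lowest located minimum. The energy between the two sides is a -31.2 kcal/mol reaction energy at PBE0-D3(BJ)/def2-TZVP//B3LYP-D3(BJ)/def2-SVP in the gas phase, in electronic energy, between the separate, relaxed molecules of the two sides. Set against the geometry's own level once more, in electronic energy in the gas phase, the change from B3LYP-D3(BJ)/def2-SVP to PBE0-D3(BJ)/def2-TZVP//B3LYP-D3(BJ)/def2-SVP raises the barrier, counted from the reactant at its lowest located minimum, by 2.4 kcal/mol.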